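Three bonds have to be made and two broken in `N#C[C:5]1=[CH:3]C(=O)C=CC1=O.FC(F)(F)[C:4](=[O:1])[O:9][OH:7]>>N#C[C@@:5]12C(=O)C=CC(=O)[C@@H:3]1[O:7]2.FC(F)(F)[C:4]([OH:1])=[O:9]`: C5-O7, C3-O7 and H7-O1 form, while O7-H7 and O7-O9 break. The six-membered ring of `N#C[C:5]1=[CH:3]C(=O)C=CC1=O` carries two carbonyl groups and two carbon-carbon double bonds, and the double bond that reacts is the one between C5 and C3. C5 bears the cyano group, C3 bears a hydrogen, and each of the two is joined to a ring carbonyl carbon. O7 is the terminal oxygen of the peroxy group in `[O:1]=[C:4]([O:9][OH:7])C(F)(F)F`: it holds H7 and is joined to O9, and O9 is joined to C4, which also carries the doubly bonded O1 and the trifluoromethyl group. O7 gives up both of its bonds as drawn and takes two new ones, to C5 and to C3, and C5-C3 drops to a single bond. The product `N#C[C@:5]12[O:7][C@H:3]1C(=O)C=CC2=O` carries a three-membered ring with one oxygen and two carbons, and its six-membered ring keeps both carbonyl groups and the remaining carbon-carbon double bond. H7 passes to O1. O9-C4 rises to a double bond and C4-O1 drops to a single bond, and in `[O:9]=[C:4]([OH:1])C(F)(F)F` the hydroxyl group holds O1 and H7 while O9 is the carbonyl oxygen. The two oxygens on C4 have traded roles. All of these changes belong to the same step, with one saddle point between the two partners and the two products. How high is the barrier of that step?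

No structure was relaxed in a solvent: each number there rests on single points at the gas-phase geometries and is set against the gas phase; energies are electronic, at B3LYP-D3(BJ)/def2-SVP, the barrier counted from the complex of the two partners; 0.5 kcal/mol or less counts as about the same. For this step the calculation gives a barrier of 25.2 kcal/mol in the gas phase. C3 and C5 are the two ring carbons that receive O7. Acetonitrile lowers the barrier by 2.1 kcal/mol in the conductor-like model and lowers it by 1.9 kcal/mol in SMD. The cyano group stays on C5 on both sides of the step. Toluene lowers the barrier by 1.1 kcal/mol in the conductor-like model and lowers it by 0.7 kcal/mol in SMD. Acetonitrile leaves the barrier 1.0 kcal/mol below where toluene leaves it, both in the conductor-like model. The trifluoromethyl group stays on C4 in the same way. The charges are IAO charges. The named atoms are, as drawn, the ring carbons C3 and C5, the carbonyl carbon C4, the oxygens O1, O7 and O9, and the hydrogen H7; at them C5-O7, C3-O7 and H7-O1 form, O7-H7 and O7-O9 break, C5-C3 drops to a single bond, C4-O1 drops to a single bond and O9-C4 rises to a double bond. The named atoms bear about as much charge, whatever its sign, at the transition state as at the reactant end of the path. Of every 100 steps computed alike whose named atoms bear about as much charge, signs aside, at the transition state, acetonitrile in the conductor-like model lowers the barrier in 47, leaves it about the same in 35 and raises it in 18: this step is one of the 47 with the lower barrier; in SMD acetonitrile lowers this step's barrier.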